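Groups on and next to the reacting atoms, read straight off the drawing: `CCOC[CH2:2][N+:7]#[C-:1]>>CCOC[CH2:2][C:1]#[N:7]`. Left side first, the isocyanide with its ethoxyethyl chain. C2 is a methylene carbon with two hydrogens. Its carbon neighbour is a second methylene, and that one carries the ethoxy group through the ether oxygen, so the oxygen stands two bonds away from C2. N7 is bonded to C2 and to C1 and carries the formal plus charge. C1 carries the formal minus charge and is the terminal atom of the isocyano group: N7 is its one neighbour, with no hydrogen and no substituent on it. Right side, the nitrile with the same ethoxyethyl chain. C2 is still a methylene with its two hydrogens and the same neighbouring methylene, but now C1 sits on it. C1 is the cyano carbon, bonded to C2 and to N7. N7 is the terminal atom, with C1 as its one neighbour. The formal charges of the left side are gone on the right.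

As drawn, from left to right, this step is a rearrangement of an isocyanide to a nitrile.

Now the bookkeeping, so that I can read it back quickly later. Both molecules are open chains, and both sides hold the same atoms in the same numbers: five carbons, nine hydrogens, one nitrogen, one oxygen. C2-C1 forms and C2-N7 breaks, so one bond is made and one is lost, and C2 is the atom common to both. The carbon-nitrogen triple bond is drawn on both sides, and what differs is which of its two ends holds the chain: N7 on the left, C1 on the right. Everything from the methyl end of the ethyl group through the ether oxygen to C2 is drawn the same on both sides, so the ethoxyethyl chain travels as one unit, attached through C2. In the same step C1 goes from terminal atom to inner atom, and N7 goes from inner atom to terminal atom. The two reacting bonds to keep an eye on are therefore C2-C1 and C2-N7, both at the one methylene carbon.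

A bond's progress is the share made of its change in Wiberg bond order from end to end of the path; the energies, electronic, in the gas phase, at B3LYP-D3(BJ)/def2-SVP, count from the minimum at the reactant end of the path. The step has a barrier of 43.8 kcal/mol and a reaction energy of -20.4 kcal/mol. At the saddle point C2-C1 measures 1.81 Å (bond order 0.54) and C2-N7 measures 1.87 Å (bond order 0.44). At the saddle point the two forming and breaking bonds have come 53% of their way on the mean; its class, 195 steps computed alike, has a median of 61%, with eight of ten from 53% to 62%: this step lies at the lower edge of that span, within a point of its end. Its class beside two others computed alike, in the order of their median reaction energies; each gives that median and the median of how far the bonds have come at the saddle points: 123 steps of the kind a 1,3-dipolar cycloaddition of an azomethine ylide to an alkyne: -67.2 kcal/mol, 21%; this step's own class, 195 steps: -19.3 kcal/mol, 61%; 632 steps of the kind an electrocyclic ring opening of a cyclobutenone to a vinylketene: -1.5 kcal/mol, 59%. Within 8 points of the median of this step's class: there lie eight of ten or more of its steps, and so much a next step of the class has to allow for.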